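Which groups sit on or next to the reacting atoms of this step? The step is drawn as `C[C:3](=[CH2:2])[CH2:5][S@@:7](C)=[N:8]C(=O)C#N>>C[C:3]([CH2:2][N:8](C(=O)C#N)[S:7]C)=[CH2:5]`.

As drawn, from left to right, this step is a [2,3] rearrangement of an allyl sulfilimine to an N-allyl sulfenamide.

What is the molecule on the left? It is `[CH2:2]=[C:3](C)[CH2:5][S@@:7](C)=[N:8]C(=O)C#N`. Its sulfur, S7, bears a methyl group and is drawn with a defined configuration. C5, a methylene carbon, joins S7 to C3. C3 bears a methyl group and is drawn double to C2, a methylene end. N8 bears a carbonyl group, and the carbonyl carbon carries a cyano group.

What is the molecule on the right? It is `[CH2:5]=[C:3](C)[CH2:2][N:8]([S:7]C)C(=O)C#N`. Here N8 is a neutral amide-type nitrogen with three neighbours: C2, S7 and the carbonyl carbon. S7 has two neighbours, N8 and its methyl group, and no configuration is drawn at it. C5 is now the methylene end.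

Which bonds are new, and which are gone? C2-N8 forms, and C5-S7 breaks. C2-C3 drops to a single bond, and C3-C5 rises to a double bond. The sulfur-nitrogen bond is drawn double on the left and single on the right.

A single level serves throughout, B3LYP-D3(BJ)/def2-SVP in the gas phase, for geometries and harmonic frequencies too; in this class one molecule becomes another; for both reaction energies the reactant side's energy is taken off the product side's: a difference between the reactant and the product, each at its lowest located minimum. In electronic energy the reaction energy is -26.2 kcal/mol, with zero-point energy -25.2 kcal/mol: this step's correction comes to +1.0 kcal/mol. Zero-point energy is what vibrations hold even at absolute zero, and the correction is its change from the reactant side to the product side; as many molecules leave as entered, and what changes is how stiff the vibrations are. Taking every class together, over 17,607 computed steps in which one molecule becomes another, none larger than 26 non-hydrogen atoms, the median correction is 0.0 kcal/mol, four in five from -0.9 kcal/mol to +1.9 kcal/mol; without a class to go by, the rule by the count of molecules gives the estimate: the electronic reaction energy itself, with a margin of 1.9 kcal/mol. Within the class, over 70 counted steps, the correction has its median at +1.1 kcal/mol; +0.6 kcal/mol to +1.3 kcal/mol holds four of five; the step told here stands inside that range. To estimate the reaction energy with zero-point energy of a further step of this class, add 1.1 kcal/mol to its electronic reaction energy and allow a margin of 0.5 kcal/mol, that range's farthest reach from its median, which covers at least four in five of the counted steps; both margins are on the correction between the two kinds of energy, neither on the level's own error. Worked on this step, the rule by the count of molecules keeps -26.2 kcal/mol; the calculation has -25.2 kcal/mol; the two lie 1.0 kcal/mol apart, inside the count's margin of 1.9 kcal/mol. The class's rule yields -26.2 kcal/mol plus 1.1 kcal/mol, that is -25.1 kcal/mol, and leaves 0.1 kcal/mol to the computed -25.2 kcal/mol: inside the class's margin of 0.5 kcal/mol; on this step the class's rule is the closer of the two. Oxidised sulfur needs a larger basis than def2-SVP. On the same geometries the more reliable ωB97M-V/def2-TZVP gives this step an electronic reaction energy of -18.0 kcal/mol.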